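Let us begin with the bonds that have to be made and broken, and you will want the labelled atoms in front of you: `CC(C)/[CH:6]=[N+:3](/C)[CH2-:8].FC[C:2]#[CH:5]>>CC(C)[C@@H:6]1[N:3](C)[CH2:8][CH:5]=[C:2]1CF`. Two bonds form, C6-C2 and C8-C5. C6-N3 is drawn as a double bond on the left and as a single bond on the right: it drops to a single bond. C2-C5 is drawn as a triple bond on the left and as a double bond on the right.

The step drawn here, read from left to right, is a 1,3-dipolar cycloaddition of an azomethine ylide to an alkyne.

Now read the two partners, one at a time. Here is the ylide, `CC(C)/[CH:6]=[N+:3](/C)[CH2-:8]`. N3 carries the positive formal charge and a methyl group. C8 is a methylene end with the negative formal charge, bonded to N3. C6 is bonded to N3 as well, and it carries one hydrogen and an isopropyl group. Here is the alkyne, `FC[C:2]#[CH:5]`. C5 is the terminal carbon, with one hydrogen, and C2 carries a fluoromethyl group. Now count round the product, `CC(C)[C@@H:6]1[N:3](C)[CH2:8][CH:5]=[C:2]1CF`: N3, C6, C2, C5, C8 and back to N3, a ring of five atoms. The isopropyl group stays on C6, the fluoromethyl group stays on C2, and the methyl group stays on N3.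

Follow the reaction along its path now, starting from the reactant end. Two conventions come in here. The level is B3LYP-D3(BJ)/def2-SVP in the gas phase, the energies are given in electronic energy and a barrier is counted from the complex of the two partners, unless something else is named. Bond orders are Wiberg bond orders in the IAO basis.

How far apart are C6 and C2, and C8 and C5, near the start of the stretch in which these bonds change? 2% into the stretch of the path in which the bonds change, the electronic energy at B3LYP-D3(BJ)/def2-SVP in the gas phase stands at 1.3 kcal/mol above the complex of the two partners; C6-C2 is 2.84 Å long (bond order 0.07), C8-C5 is 2.73 Å long (0.10).

Next comes the saddle point. Where does the transition state lie? The transition state is reached at 20% of the stretch of the path in which the bonds change. How high is it? The climb comes out as a barrier that comes to 2.3 kcal/mol in electronic energy above the complex of the two partners at B3LYP-D3(BJ)/def2-SVP in the gas phase. Beside it stands a barrier that comes to 3.6 kcal/mol in electronic energy above the complex of the two partners at ωB97M-V/def2-TZVP//B3LYP-D3(BJ)/def2-SVP in the gas phase. And how far have the two forming bonds changed at that point? At the transition state the two forming bonds stand, on average, at 16% of their change in bond order; under 40% counts as early and over 60% as late, so it is early; the per cent of the stretch measures something else, the place on the way. The path runs in one stage.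

Go on to the other side of the saddle point, and look again at C6-C2 and C8-C5, the two new bonds of the ring. 99% into the stretch of the path in which the bonds change, the electronic energy at B3LYP-D3(BJ)/def2-SVP in the gas phase stands at 62.2 kcal/mol below the complex of the two partners; C6-C2 is 1.63 Å long (bond order 0.93), C8-C5 is 1.54 Å long (0.99). From the point at 99% of that stretch the energy has 16.8 kcal/mol yet to fall to the minimum at the product end of the path. The calculation finds a reaction energy of -79.0 kcal/mol in electronic energy between the minima at the two ends of the path at B3LYP-D3(BJ)/def2-SVP in the gas phase.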